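The starting molecule is an open chain: an imine at one end, an aldehyde at the other, and between them a carbon that carries a hydroxyl group. The product is a formamide whose nitrogen sits on an enol. `[H]/[N:1]=[CH:7]/[CH:8](O)[CH:4]=O>>O=[CH:4][NH:1]/[CH:7]=[CH:8]/O`. One bond forms, N1-C4, and one bond breaks, C4-C8; the formyl group changes its place along the chain, and the reacting atoms form a ring of four atoms at the transition state.

Bond by bond, the Wiberg order (IAO basis, at B3LYP-D3(BJ)/def2-SVP) at the reactant end of the path, then at the transition state, then at the product end: N1-C4 0.02, 0.85, 1.22; C4-C8 0.95, 0.45, 0.03; C8-C7 0.96, 1.24, 1.75; N1-C7 1.99, 1.52, 1.06.

C4-C8 is the bond that ties the formyl carbon to the carbon bearing the hydroxyl group, and N1-C4 is the new amide bond to that same formyl carbon. In the calculation, C4-C8 makes up 82% of the stretching of the two forming and breaking bonds in the transition state's imaginary mode (702i cm-1): the largest share.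

Atom by atom, the IAO charge, at B3LYP-D3(BJ)/def2-SVP, in e at the reactant end of the path, the transition state, the product end: C4 0.26, 0.24, 0.30; C8 0.04, 0.00, 0.05; C7 0.05, 0.05, -0.16; N1 -0.42, -0.25, -0.29.

N1 is the imine nitrogen of the drawing: it carries one hydrogen, is double-bonded to C7, and ends up as the nitrogen of the formamide. The computed charges show that on the way to the transition state N1 has become more positive by 0.17 e: the largest such shift among the labelled atoms.

Taken together, the labelled atoms bear less charge, whatever its sign, at the transition state than at either end of the path.

The larger part of the shift in charge on the labelled atoms takes place after the transition state.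

Two of the changing bonds end at N1, the new one to the formyl carbon and the old imine bond to C7. Reactant end of the path, transition state, product end: in that order, the sum of the Wiberg orders of the changing bonds that end at one atom: N1 (N1-C4 and N1-C7): 2.01, 2.37, 2.28, the transition state's neither the lowest nor the highest of the three by as much as 0.10.

For this move of the formyl group from carbon to nitrogen the calculation gives a barrier in electronic energy above the minimum at the reactant end of the path at ωB97M-V/def2-TZVP//B3LYP-D3(BJ)/def2-SVP in the gas phase that comes to 56.1 kcal/mol.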